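`C=C/[CH:3]=[N+:9](\C)[CH2-:1].C[C:6](CC#N)=[CH2:7]`

How does this cycloaddition change when the vinyl group on C3 is replaced by a methyl group?

Let us read the drawing, with the vinyl member as our example: `C=C/[CH:3]=[N+:9](\C)[CH2-:1].C[C:6](CC#N)=[CH2:7]>>C=C[C@H:3]1[N:9](C)[CH2:1][CH2:7][C@:6]1(C)CC#N`. The dipole has three atoms in its reacting chain. C1 is a bare methylene end, N9 in the middle carries a methyl group, and C3 carries the group that varies. On the alkene, C7 is a bare methylene end, while C6 bears a methyl group and a cyanomethyl group. The methyl member uses the same alkene, and its dipole is `[CH2-:1]/[N+:9](C)=[CH:3]/C`. In both members two bonds form, C3-C6 and C1-C7, and they close a ring of five atoms. C6-C7 drops to a single bond, and so does C3-N9. The varied group therefore sits directly on an atom that gains a bond.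

What could one foresee from that alone? The forecaster expected a methyl group on C3 to do little to the electronic structure of the dipole. The forecaster reasoned that a vinyl group would extend the conjugated system and stabilise the separated dipole. The forecaster reasoned that this stabilisation would be largely forfeited at the transition state because C3 would be turning into a saturated centre. The forecaster judged that any help from the vinyl group there would be smaller than that loss. The forecaster concluded that the methyl member would have the lower barrier, by a modest margin.

What follows is electronic energy at ωB97M-V/def2-TZVP on geometries from B3LYP-D3(BJ)/def2-SVP in the gas phase, with each barrier counted from the separated molecules, wherever nothing else is named. The blind forecast that the methyl member would have the lower barrier holds: the barrier in electronic energy above the separated molecules at ωB97M-V/def2-TZVP//B3LYP-D3(BJ)/def2-SVP in the gas phase for the methyl member, -3.5 kcal/mol, is lower than that for the vinyl member, -2.2 kcal/mol. In numbers, the barrier in electronic energy above the separated molecules at ωB97M-V/def2-TZVP//B3LYP-D3(BJ)/def2-SVP in the gas phase of the methyl member lies 1.3 kcal/mol below that of the vinyl member. The blind forecast of 1.5 kcal/mol for the gap by which the methyl member would lie below the other, both barriers taken in electronic energy above the separated molecules at ωB97M-V/def2-TZVP//B3LYP-D3(BJ)/def2-SVP in the gas phase, came out 0.2 kcal/mol too large, which counts as a hit.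

Now let us look at the transition states themselves. Bond orders are Wiberg bond orders in the IAO basis, at B3LYP-D3(BJ)/def2-SVP. For the pair as a whole, the transition state is early in both members.

The varied group stands on C3. The bond to ask about next is C3-C6, and here the share of its change in bond order that C3-C6 has made at the transition state of the methyl member, 15%, is smaller than that at the transition state of the vinyl member, 21%. Then we turn to the other forming bond, C1-C7, which joins the two bare methylene ends: the share of its change in bond order that C1-C7 has made at the transition state of the vinyl member, 33%, is larger than that at the transition state of the methyl member, 20%. Taking the two bonds on average, the mean share of their change in bond order that the two forming bonds have made at the transition state of the methyl member, 18%, is smaller than that at the transition state of the vinyl member, 27%. Within the methyl member, at the transition state of the methyl member, C1-C7 and C3-C6 are about equally far along.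

How evenly do the bonds change in each member? In the calculation, the synchronicity at the transition state of the vinyl member, 0.79, is smaller than that at the transition state of the methyl member, 0.88.

Where does the step end? For the finished rings, the reaction energy in electronic energy between the separate, relaxed molecules of the two sides at ωB97M-V/def2-TZVP//B3LYP-D3(BJ)/def2-SVP in the gas phase for the methyl member, -77.9 kcal/mol, is lower than that for the vinyl member, -70.4 kcal/mol.

Does the progress of C1-C7 at the transition state go along with the barrier here?

In this pair the lower barrier in electronic energy above the separated molecules at ωB97M-V/def2-TZVP//B3LYP-D3(BJ)/def2-SVP in the gas phase goes with the smaller share of its change in bond order that C1-C7 has made at the transition state.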